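Which bonds have to be made and broken, atom label by atom label, in `C=[C-:2][NH+:1]=[C:9](C)C.[H]/N=[CH:3]\N>>[H]/N=[C:3](\N)[C:9](C)(C)[NH:1][CH:2]=C`? What changes in this step is this: a carbon-carbon bond forms, a carbon-hydrogen bond forms, a carbon-hydrogen bond breaks and a carbon-nitrogen double bond becomes a single bond; the class of this step holds steps that start from two molecules, taken from a public data set and computed anew, that share one pattern of such changes with it. Membership goes by the changing bonds and by which of them share an atom, not by what else the molecules bear; the largest member has 9 non-hydrogen atoms.

One molecule, `C=[C-:2][NH+:1]=[C:9](C)C`, is an open chain built on C2, N1 and C9. C2 carries the formal negative charge, has a double bond to a methylene end and bears no hydrogen. N1 carries the formal positive charge and one hydrogen, and it is doubly bonded to C9, which bears two methyl groups. The other molecule, `[H]/N=[CH:3]\N`, is formamidine: C3 bears H3, an amino group and a doubly bonded imine nitrogen with its own hydrogen. H3 has to pass from C3 to C2, so C3-H3 breaks and C2-H3 forms. C9-C3 forms, and this new carbon-carbon bond joins the two molecules. C9-N1 drops to a single bond. The product, `[H]/N=[C:3](\N)[C:9](C)(C)[NH:1][CH:2]=C`, is one neutral molecule with no formal charges. C3 now bears C9 where H3 stood. C9 carries no hydrogen: its four bonds go to the two methyl groups, N1 and C3. N1 is an amine nitrogen with single bonds to C9 and C2, and C2 now bears the former H3, which makes a vinyl group on N1.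

Both barriers are electronic energies in the gas phase, counted from the separated molecules, on geometries from B3LYP-D3(BJ)/def2-SVP. This step's barrier reads 7.1 kcal/mol at B3LYP-D3(BJ)/def2-SVP and 10.7 kcal/mol at ωB97M-V/def2-TZVP, a move by +3.6 kcal/mol. Its class, 54 steps computed alike, has a median of +3.3 kcal/mol for that change, with eight of ten from +0.2 kcal/mol to +5.4 kcal/mol: this step lies inside that span. For a next step computed alike expect the barrier at ωB97M-V/def2-TZVP within 3.1 kcal/mol of its barrier at B3LYP-D3(BJ)/def2-SVP plus the class's median: in the class itself that held for eight of ten or more of the steps. This step itself: 7.1 kcal/mol at B3LYP-D3(BJ)/def2-SVP against 10.7 kcal/mol at ωB97M-V/def2-TZVP, 3.6 kcal/mol apart; with the median added 10.4 kcal/mol, 0.3 kcal/mol apart: within the allowance. This step belongs to the 54 steps counted.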